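Read as drawn, the case is `[c:8]1cc(/N=C/c2cccc(c2O)C)cc(c1OC[CH:2]=[CH2:4])-c1nc2cc(CC)ccc2o1>>[CH:2]1[CH2:4][c:8]2c(OC1)c(-c1nc3c(ccc(CC)c3)o1)cc(c2)/N=C/c1c(O)c(ccc1)C`. The radical carbon C8 lies on the central aryl ring, next to the ring carbon that carries the ether oxygen. That oxygen bears the allyl group, whose alkene carbons are C2 and C4. The other ring neighbour of the oxygen-bearing carbon carries the benzoxazole group, and the imine group stands on the same aryl ring, with one ring carbon between it and C8. The bond C4-C8 forms and C4-C2 falls to a single bond, and C2 is the radical carbon of the product.

The change drawn is an attack of an aryl radical on an allyl group that closes a six-membered ring.

The forecaster reasoned that an aryl sigma radical should be very reactive. It reasoned that converting a pi bond into a sigma bond should be strongly exothermic. The forecaster expected an early transition state from this. It thought that bending the short tether should add some cost to the electronic barrier. It assumed that freezing the rotations of the allyl chain should add an entropic penalty in free energy. The forecaster expected the forming bond to be long. It reasoned that the ring constraint should pull this bond slightly shorter than in an open intermolecular addition.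

The alkene of the reactant shows a C4-C2 separation of 1.32 Å in the path's first minimum. The optimised saddle point shows C4-C8 of length 2.32 Å in the transition state and C4-C2 at 1.34 Å in the transition state. The guess of 2.30 Å for C4-C8 proved 0.02 Å too short. The product has C4-C8 measuring 1.51 Å at the path's end and C4-C2 at 1.49 Å at the end of the path.

Turning to the energies, barriers start from the starting minimum, in gas-phase free energy (298 K and 1 atm, Grimme's treatment of low modes). OrbMol v2 (a neural network potential) supplied the coordinates and energies. The ring closure faces an 8.0 kcal/mol barrier. The blind guess of 9.0 kcal/mol for the barrier was 1.0 kcal/mol too high. The step also carries a reaction energy of -35.8 kcal/mol from start to end of the path. The barrier comes from a single initial conformer. The potential mimics ωB97M-V in def2-TZVPD.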